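Both paths start from the same two molecules, `[N-:3]=[N+:2]=[O:5]` and `CC(=O)OC[C:4]1=[CH:9]CCC1`. The one is a chain of three atoms in the order N3, N2, O5, with the nitrogen N3 and the oxygen O5 as its terminal atoms. The other carries a five-membered carbon ring with one double bond, C4-C9. C4 bears the acetoxymethyl group, and C9 bears a single hydrogen. On both paths N3 and O5 bond to the two ring carbons. C4-C9 drops to a single bond, O5-N2 drops to a single bond, and a new five-membered ring closes, made of C4, C9, O5, N2 and N3 and sharing C4-C9 with the carbon ring.

What differs is which terminal atom of the chain goes to which carbon. On the acetoxymethyl-bearing carbon at nitrogen path, drawn as `[N-:3]=[N+:2]=[O:5].CC(=O)OC[C:4]1=[CH:9]CCC1>>CC(=O)OC[C@:4]12CCC[C@H:9]1[O:5][N:2]=[N:3]2`, O5-C9 forms and N3-C4 forms. The product is `CC(=O)OC[C@:4]12CCC[C@H:9]1[O:5][N:2]=[N:3]2`, with N3 on the carbon that holds the acetoxymethyl group and O5 on the carbon that holds the hydrogen. On the acetoxymethyl-bearing carbon at oxygen path, drawn as `[N-:3]=[N+:2]=[O:5].CC(=O)OC[C:4]1=[CH:9]CCC1>>CC(=O)OC[C@:4]12CCC[C@H:9]1[N:3]=[N:2][O:5]2`, O5-C4 forms and N3-C9 forms. The product is `CC(=O)OC[C@:4]12CCC[C@H:9]1[N:3]=[N:2][O:5]2`, where N3 and O5 have traded places.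

Three questions stay open at this fork. What do the new bonds look like at each transition state? How high is the barrier on each path? What reaction energy does each path come to?

Take the acetoxymethyl-bearing carbon at nitrogen path. The reacting atoms form a ring of five atoms at its transition state, and the optimised structure has 2.12 Å for O5-C9 and 2.06 Å for N3-C4 at the transition state of the acetoxymethyl-bearing carbon at nitrogen path. Bond orders give a second measure of each new bond. Bond orders are Wiberg bond orders in the IAO basis, at B3LYP-D3(BJ)/def2-SVP. In those terms, O5-C9 has covered 34% of the way to its product bond order at the transition state of the acetoxymethyl-bearing carbon at nitrogen path, and N3-C4 has covered 41% of the way to its product bond order.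

Now the acetoxymethyl-bearing carbon at oxygen path, with the other pairing of N3 and O5 with the ring carbons. Its transition state also holds a ring of five reacting atoms, and the optimised structure there has 2.15 Å for O5-C4 and 2.02 Å for N3-C9 at the transition state of the acetoxymethyl-bearing carbon at oxygen path. By the bond orders, O5-C4 has covered 31% of the way to its product bond order, and N3-C9 has covered 43% of the way to its product bond order.

Where do these two structures stand along their paths? The transition state is early in both paths.

How high are the two barriers? Unless something else is named, an energy here is an electronic energy at ωB97M-V/def2-TZVP on geometries from B3LYP-D3(BJ)/def2-SVP in the gas phase, and a barrier is counted from the separated molecules. Set beside each other, the barrier in electronic energy above the separated molecules at ωB97M-V/def2-TZVP//B3LYP-D3(BJ)/def2-SVP in the gas phase on the acetoxymethyl-bearing carbon at nitrogen path, 25.5 kcal/mol, and that on the acetoxymethyl-bearing carbon at oxygen path, 25.5 kcal/mol, are about the same. As a difference, the barrier in electronic energy above the separated molecules at ωB97M-V/def2-TZVP//B3LYP-D3(BJ)/def2-SVP in the gas phase of the acetoxymethyl-bearing carbon at oxygen path and that of the acetoxymethyl-bearing carbon at nitrogen path lie 0.0 kcal/mol apart, which counts as about the same.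

Which path, then, does the calculation name? The acetoxymethyl-bearing carbon at nitrogen path and the acetoxymethyl-bearing carbon at oxygen path lie too close to name a winner.

The two products remain, each with its new five-membered ring. What reaction energy does each addition come to? The reaction energy in electronic energy between the separate, relaxed molecules of the two sides at ωB97M-V/def2-TZVP//B3LYP-D3(BJ)/def2-SVP in the gas phase on the acetoxymethyl-bearing carbon at nitrogen path, -16.5 kcal/mol, and that on the acetoxymethyl-bearing carbon at oxygen path, -17.3 kcal/mol, are about the same.

And the energies of the optimisations themselves, how do the two barriers stand there? The barrier in electronic energy above the separated molecules at B3LYP-D3(BJ)/def2-SVP in the gas phase on the acetoxymethyl-bearing carbon at nitrogen path, 19.6 kcal/mol, and that on the acetoxymethyl-bearing carbon at oxygen path, 19.5 kcal/mol, are about the same.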